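Question: what free energy barrier and what lengths of the two changing bonds at the saddle point belong to this step?

The drawn structures are `c1cc(ccc1C(=O)N[C@H:5](S)Nc1cc2nc(oc2cc1)-c1ccc(-c2ccccc2)cc1)[N+]([O-])=O.c1cc2c(C([N:9](C2=O)[O:2])=O)cc1>>O=[N+](c1ccc(C(=O)N[C:5](Nc2ccc3oc(nc3c2)-c2ccc(-c3ccccc3)cc2)S)cc1)[O-].O=C1c2c(C([N:9]1[OH:2])=O)cccc2`. In the substrate, C5 bears H5, a sulfur and two nitrogens. One of these nitrogens sits on a carbonyl group and the other on an aromatic ring. In the phthalimide oxyl, O2 is bonded only to N9. The C5-H5 bond breaks and the H5-O2 bond forms. This is a hydrogen atom transfer to the phthalimide N-oxyl radical.

The forecaster saw the structures, the changing bonds, the method and what was asked, but no number. The forecaster reasoned that the sulfur and the aryl amine nitrogen should delocalise the developing spin at C5. It reasoned that the amide nitrogen would help less because the carbonyl ties up its lone pair. The forecaster concluded that the C5-H5 bond should be unusually weak. The forecaster expected this bond to be somewhat weaker than the H5-O2 bond of the product, so the step should be mildly exergonic. The forecaster argued that polar effects should help too. It reasoned that O2 would be strongly electron-poor and that C5 would be electron-rich. The forecaster expected charge transfer at the transition state, with partial positive charge on the substrate side. The forecaster thought these factors would keep the electronic barrier low. It reasoned that the partners would give up some of their binding to reach a linear arrangement of C5, H5 and O2. Small entropy losses would add to the free energy barrier. The forecaster pictured a transition state close to symmetric, with C5-H5 and H5-O2 stretched to like lengths.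

The measure is gas-phase free energy (low modes after Grimme, 298 K, 1 atm), from the complex of both partners. The energies and geometries stem from the neural network potential OrbMol v2. The potential approximates ωB97M-V/def2-TZVPD. A small network taught on like steps at the potential's target DFT level adjusted the electronic energies and left the geometries unchanged.

The calculation arrives at a 13.6 kcal/mol barrier. The blind forecast of 10.0 kcal/mol for the barrier lies 3.6 kcal/mol under the calculated value. The start is one located arrangement of the partners, in one conformer, which need not be the lowest.

On the carbon side, the optimised structures show a C5-H5 distance of 1.09 Å at the reactant end and C5-H5 at 1.24 Å at the saddle point. The forecast of 1.27 Å for C5-H5 is 0.03 Å longer than the calculated value.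

Between N9 and O2, the computed structures have N9-O2 at 1.25 Å at the reactant end, N9-O2 at 1.32 Å at the saddle point and N9-O2 at 1.36 Å at the end of the path.

For the new bond to hydrogen, the calculation shows H5-O2 measuring 0.99 Å in the path's last minimum and H5-O2 at 1.31 Å at the saddle point. The forecast of 1.28 Å for H5-O2 is 0.03 Å shorter than the calculated value. The saddle point lies below the separated partners. Thermal terms stem from the potential without the correction.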